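`F[C:7]([CH:4]=[CH2:8])=[CH2:9].O=C1OCC[C:5]1=[CH2:3]`

Student: If I quote a barrier for this cycloaddition, how high is it, and what does the number do when I name another level?

Let us begin with the ring in which the bonds change. At the saddle point the reacting atoms C3, C5, C9, C7, C4 and C8 form a ring of six atoms, and its shape is exo. Read the two molecules to see where that ring comes from. The diene `F[C:7]([CH:4]=[CH2:8])=[CH2:9]` carries fluorine on C7, with the methylene ends C8 and C9 at the outside of the four-carbon chain. Its partner `O=C1OCC[C:5]1=[CH2:3]` is a five-membered lactone whose ring carbon C5, next to the carbonyl group, bears the methylene end C3 outside the ring. In the product `O=C1OCC[C@@:5]12[CH2:9][C:7](F)=[CH:4][CH2:8][CH2:3]2` two bonds are new: C8-C3 forms and C9-C5 forms. Within the diene, C8-C4 drops to a single bond, C7-C9 drops to a single bond, and C4-C7 rises to a double bond. In the lactone partner, C3-C5 drops to a single bond. C5 now belongs to both rings, so the product is a spiro compound, with fluorine still on C7 at the new double bond.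

Now to your question, which needs a convention. For everything below, the level is B3LYP-D3(BJ)/def2-SVP in the gas phase and the energies are given in electronic energy, unless something else is named; a barrier is counted from the separated molecules. The saddle point and the minima on both sides were optimised there, and every other level is a single point on those structures. What does going to each of the other levels do to the barrier? How high does it then stand at each?

Take the shifts one level at a time, beginning with the change of basis set alone: in electronic energy in the gas phase, the change from B3LYP-D3(BJ)/def2-SVP to B3LYP-D3(BJ)/6-31G(d)//B3LYP-D3(BJ)/def2-SVP moves the barrier, counted from the separated molecules, by 0.4 kcal/mol, which counts as about the same. Going on to the next name, in electronic energy in the gas phase, the change from B3LYP-D3(BJ)/def2-SVP to M06-2X/def2-TZVP//B3LYP-D3(BJ)/def2-SVP raises the barrier, counted from the separated molecules, by 5.7 kcal/mol. For the third, in electronic energy in the gas phase, the change from B3LYP-D3(BJ)/def2-SVP to PBE0-D3(BJ)/def2-TZVP//B3LYP-D3(BJ)/def2-SVP moves the barrier, counted from the separated molecules, by 0.8 kcal/mol, which counts as about the same. Two range-separated names remain. For one of them, in electronic energy in the gas phase, the change from B3LYP-D3(BJ)/def2-SVP to ωB97M-V/def2-TZVP//B3LYP-D3(BJ)/def2-SVP raises the barrier, counted from the separated molecules, by 6.8 kcal/mol. For the other, in electronic energy in the gas phase, the change from B3LYP-D3(BJ)/def2-SVP to ωB97X-D/def2-SVP//B3LYP-D3(BJ)/def2-SVP raises the barrier, counted from the separated molecules, by 4.0 kcal/mol.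

With the shifts told, here are the barriers themselves in the same order of levels: with the saddle point and the minima on both sides kept as optimised at B3LYP-D3(BJ)/def2-SVP, the barrier in electronic energy above the separated molecules in the gas phase comes to 11.2 kcal/mol at B3LYP-D3(BJ)/def2-SVP, 10.8 kcal/mol at B3LYP-D3(BJ)/6-31G(d), 16.9 kcal/mol at M06-2X/def2-TZVP, 12.0 kcal/mol at PBE0-D3(BJ)/def2-TZVP, 18.0 kcal/mol at ωB97M-V/def2-TZVP and 15.2 kcal/mol at ωB97X-D/def2-SVP.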